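The bonds to be made and broken can be read from `C[C:5](=[NH:7])[O:4][CH2:3]/[CH:2]=[CH:1]/c1ccc([N+](=O)[O-])cc1>>C[C:5]([NH:7][C@H:1](c1ccc([N+](=O)[O-])cc1)[CH:2]=[CH2:3])=[O:4]`: N7-C1 forms and O4-C3 breaks. As drawn, from left to right, this step is a [3,3]-sigmatropic rearrangement of an allylic imidate to an amide (the Overman type). In the reactant, C5 carries a methyl group, is doubly bonded to N7 and singly bonded to O4. O4 is joined to the methylene carbon C3, and C3 is joined to C2, which is doubly bonded to C1, the carbon that bears the nitrophenyl group. The drawn bonds around the two reacting centres change as well. N7-C5 drops to a single bond and C5-O4 rises to a double bond. C2-C1 drops to a single bond and C3-C2 rises to a double bond. The product is an amide, with C1 bearing N7, the nitrophenyl group and a vinyl group. At the saddle point the reacting atoms form a ring of six atoms, a chair.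

That saddle point and the minima on both sides were optimised at B3LYP-D3(BJ)/def2-SVP in the gas phase, and every other level here is a single point on those geometries. How high is the barrier for this reorganisation, what is the reaction energy, and how far do the two numbers differ from level to level? Here the level is B3LYP-D3(BJ)/def2-SVP in the gas phase, energies are told in electronic energy and a barrier is measured from the reactant at its lowest located minimum, save where something else is named. The calculation finds a barrier that comes to 38.2 kcal/mol in electronic energy above the reactant at its lowest located minimum at B3LYP-D3(BJ)/def2-SVP in the gas phase. The step as a whole comes with a reaction energy of -14.1 kcal/mol in electronic energy between the reactant and the product, each at its lowest located minimum at B3LYP-D3(BJ)/def2-SVP in the gas phase.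

A first single point leaves the dispersion term out and yields a barrier that comes to 42.2 kcal/mol in electronic energy above the reactant at its lowest located minimum at B3LYP/def2-SVP//B3LYP-D3(BJ)/def2-SVP in the gas phase. For the whole step it has a reaction energy of -11.1 kcal/mol in electronic energy between the reactant and the product, each at its lowest located minimum at B3LYP/def2-SVP//B3LYP-D3(BJ)/def2-SVP in the gas phase. At B3LYP-D3(BJ)/def2-SVP, in electronic energy, the D3(BJ) dispersion term lowers the barrier, counted from the reactant at its lowest located minimum, by 4.0 kcal/mol.

A second functional on the same basis set comes next, and it gives a barrier that comes to 41.8 kcal/mol in electronic energy above the reactant at its lowest located minimum at PBE0-D3(BJ)/def2-SVP//B3LYP-D3(BJ)/def2-SVP in the gas phase. Beside this barrier stands a reaction energy of -15.0 kcal/mol in electronic energy between the reactant and the product, each at its lowest located minimum at PBE0-D3(BJ)/def2-SVP//B3LYP-D3(BJ)/def2-SVP in the gas phase. Going from B3LYP-D3(BJ)/def2-SVP to PBE0-D3(BJ)/def2-SVP//B3LYP-D3(BJ)/def2-SVP, in electronic energy in the gas phase, raises the barrier, counted from the reactant at its lowest located minimum, by 3.6 kcal/mol.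

Keeping that functional and changing the basis set leads to a barrier that comes to 40.1 kcal/mol in electronic energy above the reactant at its lowest located minimum at PBE0-D3(BJ)/def2-TZVP//B3LYP-D3(BJ)/def2-SVP in the gas phase. The whole step then comes with a reaction energy of -12.9 kcal/mol in electronic energy between the reactant and the product, each at its lowest located minimum at PBE0-D3(BJ)/def2-TZVP//B3LYP-D3(BJ)/def2-SVP in the gas phase. Going from B3LYP-D3(BJ)/def2-SVP to PBE0-D3(BJ)/def2-TZVP//B3LYP-D3(BJ)/def2-SVP, in electronic energy in the gas phase, raises the barrier, counted from the reactant at its lowest located minimum, by 1.9 kcal/mol.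

A third functional, with a basis set of its own, closes the series and gives a barrier that comes to 41.7 kcal/mol in electronic energy above the reactant at its lowest located minimum at ωB97X-D/6-311+G(d,p)//B3LYP-D3(BJ)/def2-SVP in the gas phase. Its value for the whole step is a reaction energy of -15.5 kcal/mol in electronic energy between the reactant and the product, each at its lowest located minimum at ωB97X-D/6-311+G(d,p)//B3LYP-D3(BJ)/def2-SVP in the gas phase. Going from B3LYP-D3(BJ)/def2-SVP to ωB97X-D/6-311+G(d,p)//B3LYP-D3(BJ)/def2-SVP, in electronic energy in the gas phase, raises the barrier, counted from the reactant at its lowest located minimum, by 3.5 kcal/mol.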